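`[CH:3]#[N+:6][O-:1].O=C1CCC[CH:4]=[C:2]1F>>O=C1CCC[C@@H:4]2[CH:3]=[N:6][O:1][C@:2]12F`

`[CH:3]#[N+:6][O-:1].C[C:2]1=[CH:4]CCCC1=O>>C[C@@:2]12C(=O)CCC[C@@H:4]1[CH:3]=[N:6][O:1]2`

The pair shown is made of two reactions of a single class: from left to right as drawn, a 1,3-dipolar cycloaddition of a nitrile oxide to an alkene each time.

In the fluoro member and the methyl member alike, the left-hand side holds the same nitrile oxide, a chain of C3, N6 and O1 with a plus charge on N6 and a minus charge on O1, and a six-membered ring ketone with a ring double bond between C2 and C4. The right-hand side of each holds one neutral molecule. Two new bonds stand there that the left-hand side lacks: C3-C4 forms and O1-C2 forms. A new five-membered ring of C2, C4, C3, N6 and O1 closes on the six-membered ring, and the two rings share C2 and C4. C4-C2 drops to a single bond. C3-N6, drawn triple on the left, is drawn double on the right. No pair of atoms bonded on the left-hand side comes apart. The one changed group stands on C2: in the fluoro member it is a fluorine atom, in the methyl member a methyl group. On the left-hand side the group sits on one end of the ring double bond, an atom whose bonds change. On the right-hand side it sits on that same atom, now a ring-fusion carbon bonded to O1, C4 and the ketone carbon.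

Either member's reaction energy is a difference between the separate, relaxed molecules of the two sides: right-hand side less left-hand side; what is compared throughout is the electronic reaction energy in the gas phase; lower means more negative or less positive, and a lower member is named only where the two differ by more than 1.0 kcal/mol; the four numbers rest on the structures optimised at B3LYP-D3(BJ)/def2-SVP.

The fluoro member has a reaction energy of -42.7 kcal/mol at B3LYP-D3(BJ)/def2-SVP, the methyl member one of -36.9 kcal/mol; the two differ by 5.8 kcal/mol, with the fluoro member the lower.

At ωB97M-V/def2-TZVP, -50.8 kcal/mol is computed as the reaction energy of the fluoro member, -44.6 kcal/mol as that of the methyl member; the two differ by 6.2 kcal/mol, with the fluoro member the lower.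

The difference, the methyl member's reaction energy less the fluoro member's, is what a formal exchange would cost or give: the methyl member's reaction forwards together with the fluoro member's backwards.

The step from B3LYP-D3(BJ)/def2-SVP to ωB97M-V/def2-TZVP changes the reaction energy of the fluoro member by -8.1 kcal/mol and that of the methyl member by -7.7 kcal/mol; with its sign, the difference is +5.8 kcal/mol before and +6.2 kcal/mol after the change, 0.4 kcal/mol apart.

In this class, where 865 pairs of 961 reactions are counted, this change of level shifts a reaction energy by 7.1 kcal/mol and the difference within a pair by 0.5 kcal/mol, median sizes; in eight pairs out of ten the difference changes by at most 1.1 kcal/mol; 624 pairs can be ranked at B3LYP-D3(BJ)/def2-SVP, and at ωB97M-V/def2-TZVP the ranking is unchanged in 542, reversed in none and lost, as too close, in 82; this pair was itself counted.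

For one more pair from the class, the difference at B3LYP-D3(BJ)/def2-SVP serves as the estimate at ωB97M-V/def2-TZVP, to within 1.1 kcal/mol eight times out of ten; of the 624 ranked pairs the ranking survives in 542; the 0.5 kcal/mol of a difference compares with 7.1 kcal/mol for a reaction energy on its own: at least double; whether either level is right in itself, these counts do not say.

Held against that rule, this pair's difference changes by 0.4 kcal/mol, within the rule's 1.1 kcal/mol; the fluoro member stays the lower member, at B3LYP-D3(BJ)/def2-SVP and at ωB97M-V/def2-TZVP.

How often such an estimate holds was counted on some computed cases of the class; for further cases it may hold less often.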